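Which bonds does the step `[CH:7]#[N+:1][CH2-:9].O=[N+]([O-])/[CH:8]=[CH:4]/C1CC1>>O=[N+]([O-])[C@@H:8]1[CH:7]=[N:1][CH2:9][C@H:4]1C1CC1` make, and what stands at each reacting atom? In the alkene, a nitro group sits on C8 and a cyclopropyl group on C4, and each of these two doubly bonded carbons carries one hydrogen. In the other molecule, N1 stands between C7 and C9: C7 carries one hydrogen and a triple bond to N1, and C9 is a methylene end with a single bond to N1. N1 bears a formal positive charge and C9 a formal negative charge.

As drawn, from left to right, this step is a 1,3-dipolar cycloaddition of a nitrile ylide to an alkene.

Two bonds form. C7-C8 joins the hydrogen-bearing end of the ylide to the carbon with the nitro group. C9-C4 joins the methylene end to the carbon with the cyclopropyl group. C8-C4 drops to a single bond, and no bond breaks as drawn. The triple bond of the ylide appears as a carbon-nitrogen double bond in the product, and the formal charges on N1 and C9 are gone. The product is a five-membered ring with one nitrogen atom. In it, the nitro group and the cyclopropyl group stand on the neighbouring ring carbons C8 and C4, each drawn as a stereocentre.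

By reaction energy is meant the difference between the separate, relaxed molecules of the two sides; only the level of the energy changes: the geometries are those of B3LYP-D3(BJ)/def2-SVP; the comparison is of electronic energies in the gas phase. This step's reaction energy reads -60.2 kcal/mol at B3LYP/def2-SVP and -67.2 kcal/mol at B3LYP-D3(BJ)/def2-SVP; the shift is -7.0 kcal/mol. Within the class, over 262 counted steps, the same change of level shifts the reaction energy by -7.4 kcal/mol in the median, by -9.0 kcal/mol to -6.1 kcal/mol in eight of ten; this step, one of those counted, lies inside that span. As to a further step of the class, its reaction energy at B3LYP/def2-SVP less 7.4 kcal/mol stands for the one at B3LYP-D3(BJ)/def2-SVP; the margin is 1.6 kcal/mol, that span's farthest reach from its median; such a margin covers the move from one level to the other and says nothing of the error left at the second. This step by the rule: -60.2 kcal/mol less 7.4 kcal/mol comes to -67.6 kcal/mol; at B3LYP-D3(BJ)/def2-SVP the calculation gives -67.2 kcal/mol, a gap of 0.4 kcal/mol, inside the margin.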